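Look at the drawing first: `c1(C)c([c:8]c(c(C(CCc2ccc(O)cc2)=O)c1O)OC)OC[CH:3]=[CH2:6]>>c1(O)c(C(=O)CCc2ccc(cc2)O)c(OC)[c:8]2[C@H:3](COc2c1C)[CH2:6]`. C8 is drawn as the radical carbon of the ring. One of its ring neighbours carries the methoxy group, and the other carries the ether oxygen of the allyl group. C3 is the inner carbon of the allyl double bond, attached to the methylene on that oxygen, and C6 is the terminal methylene. The ketone side chain, the ring hydroxyl and the methyl group sit further round the ring. C3-C8 forms as a new bond, and C6-C3 becomes single. In the product C6 is drawn as the radical carbon.

Read left to right, the step is a five-membered ring closure by an aryl radical onto an allyl group.

The forecaster reasoned that an aryl radical would be very reactive. It expected such a closure to be extremely fast. The forecaster argued that the oxygen lone pair would have to give up part of its conjugation with the ring for the alkene to reach the radical orbital. It thought this geometric cost would be the main part of the barrier. The forecaster judged that replacing the pi bond with a strong bond to an aryl carbon should release much energy and give an early transition state with a long forming bond. It thought the short tether would compress that bond slightly.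

In the reactant the alkene shows a C6-C3 length of 1.32 Å at the reactant end. The calculation yields C3-C8 at 2.26 Å at the saddle point and C6-C3 measuring 1.35 Å at the transition state. For the forming bond, the guess of 2.30 Å for C3-C8 is 0.04 Å longer than the calculated value. The optimised product has C3-C8 measuring 1.52 Å at the path's end and C6-C3 measuring 1.49 Å at the product end.

How high is the climb? Counting starts at the starting minimum, in gas-phase electronic energy. The source of both energies and geometries is OrbMol v2 (a neural network potential). The closure faces a 3.4 kcal/mol barrier. The blind forecast of 5.0 kcal/mol for the barrier lies 1.6 kcal/mol over the calculated value. The balance of the step is a -32.5 kcal/mol reaction energy, between the minima at either end. One starting conformer stands behind the barrier. The potential was built to copy ωB97M-V in def2-TZVPD.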